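Groups at the reacting atoms, straight off the drawing of `CC(C)/[CH:2]=[S+:6]/[O-:8].C[C:7](C=O)=[CH2:9]>>CC(C)[C@H:2]1[S:6][O:8][C@@:7](C)(C=O)[CH2:9]1`: C2 carries an isopropyl group and one hydrogen and is double-bonded to S6, which bears the positive charge and holds O8, the negative end. On the other partner, C7 carries a methyl group and a formyl group and is double-bonded to C9, an unsubstituted methylene end. The step drawn here, read from left to right, is a 1,3-dipolar cycloaddition of a sulfine (a thiocarbonyl oxide) to an alkene. This sulfine has two forms, and this step starts from the one with the larger group on carbon across from the oxygen; its barrier and reaction energy count from that form alone. Two bonds form: C2-C9 joins the substituted carbon of the sulfine to the methylene end, and O8-C7 joins the sulfine oxygen to the carbon with the methyl and formyl groups. C2-S6 drops to a single bond, and C9-C7 drops to a single bond. At the saddle point the reacting atoms form a ring of five atoms; the shape there is endo, with formyl as the reference group, and s-trans. The product has a new ring closed through C2, S6, O8, C7 and C9, and the formal charges are gone. C2 now bears the isopropyl group, its hydrogen, S6 and C9; C7 bears the methyl group, the formyl group, O8 and C9; both are stereocentres. B3LYP-D3(BJ)/def2-SVP, gas phase, for energies, geometries and harmonic frequencies alike; in this class two molecules meet at the saddle point, and both barriers count from the separated molecules. No vibration is ever at rest; what all of them keep at absolute zero is the zero-point energy, and its change enters the barrier. In electronic energy the barrier is 5.0 kcal/mol, with zero-point energy 6.2 kcal/mol: this step's correction comes to +1.2 kcal/mol. Over 491 counted steps of the class: a median correction of +1.5 kcal/mol, +1.3 kcal/mol to +1.8 kcal/mol for four in five; this step's correction lies under that range. For a further step of the class: its electronic barrier plus 1.5 kcal/mol, margin 0.3 kcal/mol: enough in at least four of five counted steps. 5.0 kcal/mol plus 1.5 kcal/mol makes 6.5 kcal/mol; computed: 6.2 kcal/mol; the gap, 0.3 kcal/mol, lies inside the margin; the margin is the longer of that range's two sides from the median, so a step beyond the end nearer the median can still lie inside it. A basis as small as def2-SVP describes oxidised sulfur poorly. B3LYP-D3(BJ)/def2-SVP puts this step's electronic barrier too low: on the same geometries ωB97M-V/def2-TZVP gives 17.1 kcal/mol.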